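The forecaster could see the drawn structures, the list of bonds that change, the level and the medium; no energy, length or bond order of the calculation was available to it. The reactant is `[H]/N=C(/NCC)ON`, with labels `[H]/N=[C:5](\[O:8]N)[NH:3][CH2:2]C`. In it the methylene carbon C2 of the ethyl group is bonded to N3, N3 is bonded to C5, and C5 carries O8, which bears an amino group. The products are `C[CH2:2][O:8]N` and `N=[C:5]=[NH:3]`. To get there, C2-O8 forms, C2-N3 breaks and C5-O8 breaks. The reacting atoms C2, N3, C5 and O8 make up a ring of four atoms at the transition state.

The forecaster pictured the step as a transfer of the ethyl group from nitrogen to oxygen inside this tight ring. It reasoned that O8 would have to approach C2 from roughly the side that N3 leaves, at angles unlike the linear arrangement of a clean displacement at carbon. The migrating carbon was expected to pass through a poorly bonded state, and the amino group on O8 was expected to give scant support to the oxygen. The forecaster judged that the imine nitrogen on C5 would help the cumulated product to form, but that it could not repair the geometry of the ring. From all this the forecaster inferred a costly step. For the new bond it expected the long contact of a carbon handed between two heteroatoms. The bond from C5 to O8 should be clearly stretched yet still present, the forecaster argued, since C5 would be stabilised only as the cumulene forms. Breaking and forming were expected to be about equally advanced, and the forecaster assumed a step close to thermoneutral, so that the transition state should lie midway between the two ends.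

The geometry of the saddle point comes first. The optimised structure has a C2-O8 distance of 2.05 Å at the transition state, against a C2-O8 distance of 1.43 Å at the product end of the path. The blind forecast of 2.05 Å for C2-O8 at the transition state was exactly right, which counts as a hit. The bond that releases the ethyl group from nitrogen shows a C2-N3 distance of 2.29 Å, set beside a C2-N3 distance of 1.45 Å at the reactant end of the path. At the isourea carbon the calculation finds a C5-O8 distance of 1.50 Å at the transition state, starting from a C5-O8 distance of 1.38 Å at the reactant end of the path. For this bond, the blind forecast of 1.85 Å for C5-O8 at the transition state was 0.35 Å too long.

How far has each bond come? Here by bond order is meant the Wiberg bond order in the IAO basis, by charge the IAO charge, at B3LYP-D3(BJ)/def2-SVP. C2-N3 has made 68% of its change in bond order at the transition state, while C2-O8 has made 35% of its change in bond order. C5-O8 has made 24% of its change in bond order. Against the guess that breaking and forming would be about equally advanced, C2-N3 breaking runs well ahead of C2-O8 forming, while C5-O8 breaking trails both. Over the whole set, the three forming and breaking bonds have made 42% of their change in bond order on average. On the place of the saddle point along the path, the blind forecast that the transition state would be central holds: the transition state is central.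

The height of the saddle point remains. As a convention, what follows is electronic energy at ωB97M-V/def2-TZVP on geometries from B3LYP-D3(BJ)/def2-SVP in the gas phase wherever nothing else is named, with each barrier counted from the minimum at the reactant end of the path. Two other functionals are available on the same geometries: one yields an 85.3 kcal/mol barrier in electronic energy above the minimum at the reactant end of the path at B3LYP-D3(BJ)/def2-SVP in the gas phase, the other a 90.1 kcal/mol barrier in electronic energy above the minimum at the reactant end of the path at M06-2X/def2-TZVP//B3LYP-D3(BJ)/def2-SVP in the gas phase. The computed climb at the reference functional is an 87.2 kcal/mol barrier in electronic energy above the minimum at the reactant end of the path at ωB97M-V/def2-TZVP//B3LYP-D3(BJ)/def2-SVP in the gas phase. The blind forecast of 50.0 kcal/mol for the barrier in electronic energy above the minimum at the reactant end of the path at ωB97M-V/def2-TZVP//B3LYP-D3(BJ)/def2-SVP in the gas phase was 37.2 kcal/mol too low.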